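A: The bonds to make and break stand in this reaction, `C[C-:2]([N+:8](c1cccnc1)=[CH2:7])/[CH:1]=[C:4](/C)[CH3:3]>>C/[C:2]([N:8](c1cccnc1)[CH3:7])=[CH:1]/[C:4](C)=[CH2:3]`: H3-C7 forms and H3-C3 breaks.

B: Where do C3 and C7 sit in the reactant?

A: C3 is a methyl carbon on C4, and C7 is the methylene end on N8, the nitrogen that also carries the pyridine ring. The chain between them runs through C4, C1, C2 and N8. As drawn, N8 bears the formal plus charge and C2 the formal minus charge.

B: And the rest of the drawing?

A: On the product side, C3-C4 rises to a double bond and C1-C2 rises to a double bond, while C4-C1 drops to a single bond and N8-C7 drops to a single bond. The product carries no formal charges. The step drawn here, read from left to right, is a [1,6] shift of hydrogen from a methyl group, cis to the dipole on the far carbon of the vinyl group, to the methylene end of a vinyl azomethine ylide, giving an N-methyl-1-aminodiene.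

B: Which level supplied the structures?

A: The saddle point and the minima on both sides were optimised at B3LYP-D3(BJ)/def2-SVP in the gas phase. The other two levels, B3LYP/6-31G(d) and PBE0-D3(BJ)/def2-TZVP, are single points on those geometries.

B: Two questions, then. How high is the barrier for H3 to pass from C3 to C7? And how far does that number differ from level to level?

A: The convention comes first: unless something else is named, an energy here is an electronic energy at B3LYP-D3(BJ)/def2-SVP in the gas phase and a barrier is counted from the reactant at its lowest located minimum.

B: Give me the shifts before any barrier. Take B3LYP/6-31G(d).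

A: With B3LYP-D3(BJ)/def2-SVP as the reference, B3LYP/6-31G(d)//B3LYP-D3(BJ)/def2-SVP moves the barrier, counted from the reactant at its lowest located minimum, by no more than 0.6 kcal/mol, in electronic energy in the gas phase: the two values count as about the same.

B: And PBE0-D3(BJ)/def2-TZVP?

A: With B3LYP-D3(BJ)/def2-SVP as the reference, PBE0-D3(BJ)/def2-TZVP//B3LYP-D3(BJ)/def2-SVP moves the barrier, counted from the reactant at its lowest located minimum, by no more than 0.1 kcal/mol, in electronic energy in the gas phase: the two values count as about the same.

B: Now the barriers themselves, for this saddle point.

A: With the saddle point and the minima on both sides kept as optimised at B3LYP-D3(BJ)/def2-SVP, the barrier in electronic energy above the reactant at its lowest located minimum in the gas phase comes to 5.1 kcal/mol at B3LYP-D3(BJ)/def2-SVP, 4.5 kcal/mol at B3LYP/6-31G(d) and 5.0 kcal/mol at PBE0-D3(BJ)/def2-TZVP.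

B: Where does the product lie against the reactant at each of these levels?

A: The step carries a -27.1 kcal/mol reaction energy at B3LYP-D3(BJ)/def2-SVP in the gas phase, in electronic energy, between the reactant and the product, each at its lowest located minimum. Next comes a -28.6 kcal/mol reaction energy at B3LYP/6-31G(d)//B3LYP-D3(BJ)/def2-SVP in the gas phase, in electronic energy, between the reactant and the product, each at its lowest located minimum. The third value is a -26.6 kcal/mol reaction energy at PBE0-D3(BJ)/def2-TZVP//B3LYP-D3(BJ)/def2-SVP in the gas phase, in electronic energy, between the reactant and the product, each at its lowest located minimum.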